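The forecaster thought first of a ring of six reacting atoms in `O=[C:6]([CH3:3])[CH2:2][CH:7]=[O:1]`. Read off the drawn structures, the step is this: a hydrogen of the methyl group, H3, leaves C3 and goes to the aldehyde oxygen O1. Thus C3-H3 breaks and O1-H3 forms. In the same step C6-C2 breaks, and the molecule parts into `[CH2:3]=[C:6]=O` and `[CH2:2]=[CH:7][OH:1]`. Within the two fragments C3-C6 rises to a double bond, C2-C7 rises to a double bond, and C7-O1 drops to a single bond.

The forecaster reasoned that the groups involved would not make this easy. It thought that the hydrogen would have to come out of a strong bond to carbon. The forecaster judged that both fragments would be costly to form, and it concluded that the fragmentation should run uphill in energy. From that the forecaster inferred that the transition state should resemble the products. It expected the bond between the ketone carbon and the methylene carbon to be stretched a good way toward breaking. It also expected the new bond to oxygen to be fairly well formed, with the hydrogen expected to sit somewhat closer to the oxygen than to the carbon that it leaves. For the barrier, the forecaster argued that a hydrogen shift from carbon in a fragmentation of this kind should demand a large activation. It weighed the expected cost of the products against a stabilisation that the cyclic array might offer.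

The calculation locates a saddle point with a single imaginary frequency of 741i cm-1. As to what moves in that mode, of the stretching of the three forming and breaking bonds in the imaginary mode, C3-H3 makes up 59%. The geometry there shows lengths of 1.10 Å for O1-H3 and 1.62 Å for C3-H3 and 2.02 Å for C6-C2 at the transition state. For reference, the calculation gives C6-C2 measuring 1.53 Å at the reactant end of the path, and it gives O1-H3 measuring 0.98 Å at the product end of the path.

How far each bond has come can also be put in terms of bond order; the bond orders are of Wiberg's kind, in the IAO basis and the charges are IAO charges, at B3LYP-D3(BJ)/def2-SVP. By that count O1-H3 stands at 70% of its change in bond order at the transition state, and C3-H3 stands at 74% of its change in bond order. For the carbon-carbon bond, C6-C2 stands at 56% of its change in bond order. Over the set, the three forming and breaking bonds have made 67% of their change in bond order on average. On the course of the event, along the path the bonds change in one stage.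

The energies need a convention: the level is ωB97M-V/def2-TZVP//B3LYP-D3(BJ)/def2-SVP in the gas phase and the energies are given in electronic energy, unless something else is named; a barrier is counted from the minimum at the reactant end of the path. The calculation gives a 55.7 kcal/mol barrier in electronic energy above the minimum at the reactant end of the path at ωB97M-V/def2-TZVP//B3LYP-D3(BJ)/def2-SVP in the gas phase. Across the whole step it gives a reaction energy of 31.6 kcal/mol in electronic energy between the minima at the two ends of the path at ωB97M-V/def2-TZVP//B3LYP-D3(BJ)/def2-SVP in the gas phase.

The guesses can now be taken one at a time. On the place of the saddle point along the path: the blind forecast that the transition state would be late holds: this is a late transition state. On the breaking carbon-carbon bond: the blind forecast of 2.10 Å for C6-C2 at the transition state came out 0.08 Å too long, which counts as a hit. On the bond to oxygen: the forecast of 1.30 Å for O1-H3 came out 0.20 Å too long. On the height of the climb: the blind forecast of 54.0 kcal/mol for the barrier in electronic energy above the minimum at the reactant end of the path at ωB97M-V/def2-TZVP//B3LYP-D3(BJ)/def2-SVP in the gas phase came out 1.7 kcal/mol too low, which counts as a hit.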